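Let us begin with what the forecaster has in front of it: the structures, the bonds that change, the level, the medium and the question asked. It has no number from the calculation, and we keep that in mind as we go through its reasoning at the board.

Here is the reaction as drawn: `c1ccc([N-:7][N+:5]#[CH:4])cc1.C[C:3]#[C:2]c1ccoc1>>C[c:3]1[cH:4][n:5][n:7](-c2ccccc2)[c:2]1-c1ccoc1`. As drawn, from left to right, this step is a 1,3-dipolar cycloaddition of a nitrile imine to an alkyne. Partner A is `[CH:4]#[N+:5][N-:7]c1ccccc1`, which bears C4, N5 and N7, and partner B is `C[C:3]#[C:2]c1ccoc1`, which bears C2 and C3.

Let us read the drawing together. C3 bears the methyl group and C2 bears the furan ring, while the phenyl ring sits on N7. Two bonds form, C4-C3 and N7-C2, and the atoms C4, N5, N7, C2 and C3 close a ring of five.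

Now we follow the forecaster. The forecaster reasoned that C4 would carry the larger frontier coefficient and would lead. It expected the furyl ring on C2 to spread developing charge until N7 closed the second bond. The forecaster judged the dipole quite reactive and the alkyne a decent partner. From that pairing the forecaster expected an easy climb from the complex of the two partners. The forecaster assumed that little bonding would have happened at the saddle point. It expected an early transition state with both forming bonds long and with C4-C3 shorter than N7-C2.

We turn to the calculation and start with geometry, the plainest thing to look at. The optimised structure has a C4-C3 distance of 2.25 Å at the transition state. The forecast of 2.20 Å for C4-C3 proved 0.05 Å too short, which counts as a hit.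

Now the other forming bond. The saddle point has an N7-C2 distance of 2.70 Å. The forecast of 2.40 Å for N7-C2 proved 0.30 Å too short.

To give those distances a scale, we write next to them a C4-C3 distance of 1.42 Å at the product end of the path and an N7-C2 distance of 1.38 Å.

Distances are one measure of bonding, and we want a second one on the board. The bond orders are of Wiberg's kind, in the IAO basis and the charges are IAO charges, at B3LYP-D3(BJ)/def2-SVP. The calculation assigns a bond order of 0.25 for C4-C3 at the transition state and a bond order of 0.11 for N7-C2. Among the bonds already present we read a bond order of 1.42 for N5-N7, a bond order of 2.14 for C4-N5 and a bond order of 2.50 for C3-C2.

How far has each new bond come on its way? C4-C3 has covered 19% of the way to its product bond order, and N7-C2 has covered 9% of the way to its product bond order. The two forming bonds have made 14% of their change in bond order on average. The blind forecast that the transition state would be early holds: the transition state is early. Along the path the bonds change in one stage, and along the path N7-C2 lags behind C4-C3.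

What does the motion across the saddle look like? The structure has a single imaginary frequency of 387i cm-1, and of the stretching of the two forming bonds in the imaginary mode, C4-C3 makes up 89%.

Energies come next, so we fix the convention on the board. Unless something else is named, an energy here is an electronic energy at ωB97M-V/def2-TZVP on geometries from B3LYP-D3(BJ)/def2-SVP in the gas phase and a barrier is counted from the complex of the two partners. From end to end, the path shows a reaction energy that comes to -99.7 kcal/mol between the minima at the two ends of the path, in electronic energy at ωB97M-V/def2-TZVP//B3LYP-D3(BJ)/def2-SVP in the gas phase.

How high is the pass on the way there? We split the climb into what each partner pays to distort and what the interaction of the two distorted partners contributes. The electronic distortion energy of partner A at B3LYP-D3(BJ)/def2-SVP in the gas phase, 9.2 kcal/mol, is larger than that of partner B, 6.3 kcal/mol. The 9.2 kcal/mol of electronic energy to distort partner A, the 6.3 kcal/mol of electronic energy to distort partner B and the electronic interaction energy of -11.3 kcal/mol between them add up to the barrier of 4.2 kcal/mol in electronic energy above the separated molecules at B3LYP-D3(BJ)/def2-SVP in the gas phase.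

That leaves the climb from the complex, which comes out as a 15.1 kcal/mol barrier above the complex of the two partners, in electronic energy at ωB97M-V/def2-TZVP//B3LYP-D3(BJ)/def2-SVP in the gas phase. The blind forecast of 12.0 kcal/mol for the barrier in electronic energy above the complex of the two partners at ωB97M-V/def2-TZVP//B3LYP-D3(BJ)/def2-SVP in the gas phase proved 3.1 kcal/mol too low.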